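The bonds to make and break, by atom label, stand in `[CH2:4]=[CH2:7].CO[CH2:1][CH3:2]>>CO[CH:1]=[CH2:2].[CH3:7][CH3:4]`. A class means here the same pattern of bonds that form, break or change their order, between the same elements; its members are steps of two public data sets, computed anew.

H1-C4 and C7-H2 have to form; C1-H1 and C2-H2 have to break. That makes two new bonds to hydrogen and two lost ones, and each of the two hydrogens, H1 and H2, changes its carbon partner. Alongside these, C1-C2 rises to a double bond and C7-C4 drops to a single bond.

The two molecules on the left are ethene and ethyl methyl ether. Ethene carries nothing beyond hydrogen: C4 and C7 are joined by the double bond, and each bears two hydrogens. The ether has one oxygen, linked to a methyl group on one side and to C1 on the other. C1 is a methylene carbon: it bears that oxygen, H1, one further hydrogen and C2. C2 is the methyl carbon of the ethyl group: it bears H2, two further hydrogens and C1. The methyl group on oxygen carries no label, and it keeps its bond to oxygen as drawn; the oxygen keeps its bond to C1 as well.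

The hydrogens that leave sit on neighbouring carbons of the ether, and they arrive on the two neighbouring carbons of ethene. At the saddle point the reacting atoms form a ring of six atoms, running C1, H1, C4, C7, H2, C2 and back to C1.

New on the right is methyl vinyl ether, in which C1 bears the oxygen and one hydrogen and C2 bears two hydrogens. The other product is ethane, with H1 new on C4 and H2 new on C7.

Counted from the separated molecules: electronic energies, gas phase, geometries from B3LYP-D3(BJ)/def2-SVP throughout. 50.7 kcal/mol at M06-2X/def2-TZVP, 51.8 kcal/mol at ωB97M-V/def2-TZVP: this step's barrier moves by +1.1 kcal/mol between the two. That move has a median of +0.4 kcal/mol in its class (71 steps computed alike) and runs from -0.2 kcal/mol to +1.1 kcal/mol in eight of ten: this step lies at the upper edge of that span. The class's median move, +0.4 kcal/mol, is small: what counts on a next step of this class computed alike is the allowance: the barrier at M06-2X/def2-TZVP with the median added came within 0.7 kcal/mol of the barrier at ωB97M-V/def2-TZVP in eight of ten or more of these steps. On this step itself 50.7 kcal/mol with the median added gives 51.1 kcal/mol, 0.7 kcal/mol from the 51.8 kcal/mol at ωB97M-V/def2-TZVP: within that allowance; taken as it is, the barrier at M06-2X/def2-TZVP misses that at ωB97M-V/def2-TZVP by 1.1 kcal/mol; this step is one of the 71 steps counted.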